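Start with what the forecaster could see, and what it could not. It had the two drawn molecules, the list of bonds that change, and the method to be used. It had no length, no energy and no bond order from the calculation. You are in the same position for a moment, so look at the drawing: `C[C:3]1=[CH:9][CH:8]=[CH:2]C1.O=[N+]([O-])[CH:7]=[CH2:6]>>C[C@@:3]12C[C@@H:2]([CH:8]=[CH:9]1)[C@@H:7]([N+](=O)[O-])[CH2:6]2`. To fix the names, partner A is `C[C:3]1=[CH:9][CH:8]=[CH:2]C1`, which bears C2, C3, C8 and C9, and partner B is `[CH2:6]=[CH:7][N+](=O)[O-]`, which bears C6 and C7. In partner A the carbon C3 carries a methyl group, and C3, C9, C8 and C2 are four neighbouring atoms of a five-membered ring. In partner B the carbon C7 carries the nitro group and C6 is a methylene end. The bonds C3-C6 and C2-C7 form, and the six reacting atoms make a ring at the transition state, which is endo.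

What did the forecaster make of this? The forecaster reasoned that the nitro group would pull down the empty orbital of partner B and put its largest lobe on C6. It reasoned that the methyl group would push up the filled orbital of partner A and, probably mistakenly, that it would enlarge the lobe at C3 (a methyl group on one end of a diene usually puts the larger lobe on the far end, here C2). The contact between C3 and C6 was therefore expected to be the stronger one, so that C3-C6 should be the shorter distance at the transition state. The forecaster thought that the methyl group would still keep this distance from getting very short. The bond to the nitro-bearing carbon, C2-C7, was expected to be considerably longer. With such well-matched partners and a diene locked in its ring, the barrier should be low for a reaction of this kind. From long forming bonds and a low barrier the forecaster inferred that the transition state would come early.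

Now to the optimised structure. How close have C3 and C6 come? The saddle point shows C3-C6 at 2.12 Å at the transition state. The forecast of 2.15 Å for C3-C6 came out 0.03 Å too long, which counts as a hit. And the other pair of atoms? Here you find C2-C7 at 2.34 Å. For this second distance, the forecast of 2.65 Å for C2-C7 came out 0.31 Å too long.

Lengths are one gauge; bond orders are another. A word on definitions: the bond orders are of Wiberg's kind, in the IAO basis and the charges are IAO charges, at B3LYP-D3(BJ)/def2-SVP. By that gauge, C3-C6 has covered 43% of the way to its product bond order at the transition state, and C2-C7 has covered 29% of the way to its product bond order. On average the two forming bonds stand at 36% of their change in bond order. Where on the path does that put the saddle point? The blind forecast that the transition state would be early holds: the transition state is early.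

How high is the climb? You need a convention before any energy: energies are given in enthalpy at ωB97X-D/def2-TZVP//B3LYP-D3(BJ)/def2-SVP in the gas phase, unless something else is named, and a barrier is counted from the separated molecules. The calculation arrives at a barrier of 13.0 kcal/mol in enthalpy above the separated molecules at ωB97X-D/def2-TZVP//B3LYP-D3(BJ)/def2-SVP in the gas phase. As for the height, the blind forecast of 11.5 kcal/mol for the barrier in enthalpy above the separated molecules at ωB97X-D/def2-TZVP//B3LYP-D3(BJ)/def2-SVP in the gas phase came out 1.5 kcal/mol too low, which counts as a hit.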